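Let us start with what is drawn. The diene `[CH2:3]=[CH:4]/[CH:8]=[CH:1]/C` carries a methyl group on C1, while its other end, C3, is a plain methylene. The aldehyde `[O:7]=[CH:2]C1CC1` has a cyclopropyl ring on the carbonyl carbon C2, and O7 is the carbonyl oxygen. In the product `C[C@H:1]1[CH:8]=[CH:4][CH2:3][O:7][C@@H:2]1C1CC1` we see a ring of six atoms with one oxygen in it. C1-C2 forms and C3-O7 forms. C8-C4 rises to a double bond, while C1-C8, C4-C3 and C2-O7 each drop to a single bond. At the saddle point the reacting atoms form a ring of six atoms, and its shape is exo.

What would we say before any number? The forecaster reasoned that nothing on the aldehyde pulls electrons away from the carbonyl group, and that the cyclopropyl ring should act as a weak donor toward it. The forecaster thought that a diene with only a methyl group would polarise its partner weakly. It reasoned that the methyl group should help a little through the filled orbital of the diene, but that the diene would still pay for its lost conjugation and for bending both partners into a boat. The forecaster concluded that the climb should exceed that of an all-carbon cycloaddition with a simple alkene. For the reaction energy, the forecaster argued that a strong carbonyl pi bond would be given up, so that the release should stay under that of the all-carbon case.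

Now we need an energy, and a convention for it: unless something else is named, an energy here is an electronic energy at ωB97M-V/def2-TZVP on geometries from B3LYP-D3(BJ)/def2-SVP in the gas phase, and a barrier is counted from the separated molecules. For this saddle point we write on the board a barrier in electronic energy above the separated molecules at ωB97M-V/def2-TZVP//B3LYP-D3(BJ)/def2-SVP in the gas phase that comes to 29.9 kcal/mol. On that height, the blind forecast of 28.0 kcal/mol for the barrier in electronic energy above the separated molecules at ωB97M-V/def2-TZVP//B3LYP-D3(BJ)/def2-SVP in the gas phase lies 1.9 kcal/mol under the calculated value and counts as a hit. The blind forecast of -21.0 kcal/mol for the reaction energy in electronic energy between the separate, relaxed molecules of the two sides at ωB97M-V/def2-TZVP//B3LYP-D3(BJ)/def2-SVP in the gas phase lies 1.5 kcal/mol over the calculated value and counts as a hit.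

That is one number for the barrier, and the same saddle point has others. We go through the kinds of energy in turn. With the vibrations at their lowest level counted in, going from electronic energy to electronic energy with zero-point energy at B3LYP-D3(BJ)/def2-SVP in the gas phase raises the barrier, counted from the separated molecules, by 2.1 kcal/mol. The enthalpy of activation is the enthalpy of the transition state above that of the reactants, which holds the electronic energy, the zero-point energy and the thermal terms. For that kind, going from electronic energy to enthalpy at B3LYP-D3(BJ)/def2-SVP in the gas phase raises the barrier, counted from the separated molecules, by 1.1 kcal/mol. Next comes the free energy, where going from electronic energy to free energy (harmonic, 1 atm) at B3LYP-D3(BJ)/def2-SVP in the gas phase raises the barrier, counted from the separated molecules, by 15.3 kcal/mol. With the low modes treated differently, the calculation finds a barrier in free energy (low modes after Grimme, 1 atm) above the separated molecules at ωB97M-V/def2-TZVP//B3LYP-D3(BJ)/def2-SVP in the gas phase that comes to 45.7 kcal/mol. What remains is the standard state, and there we arrive at a barrier in free energy (harmonic, 1 M) above the separated molecules at ωB97M-V/def2-TZVP//B3LYP-D3(BJ)/def2-SVP in the gas phase that comes to 43.3 kcal/mol.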